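Bonds first, for this step: `[CuH:3]<-1(<-[C]2N(C(=C(C)N2C)C)C)<-[CH:2](CN(C2=NN[C@@H](c3sccc3)S2)C(C)=O)=[CH2:4]1>>[Cu:3]([CH2:4][CH2:2]CN(C(=O)C)C1S[C@@H](NN=1)c1cccs1)<-[C]1N(C(=C(C)N1C)C)C`. As drawn, C2-H3 forms, and Cu3-H3 and Cu3-C2 break. The change drawn is an insertion of an alkene into a copper-hydrogen bond that leaves copper on the end carbon. Arrows in the drawing mark atoms through which ligands lend electrons to the metal, and arrows from neighbouring carbons stand together for one side-on hold. At the start Cu3 carries a tetramethyl imidazolylidene carbene. Besides that carbene, Cu3 carries H3 and the side-on pair C2-C4, the alkene end of an allyl group on an acetylated nitrogen. That nitrogen also sits on a five-membered ring with sulfur and two nitrogens, and this ring carries a second five-membered ring with sulfur at its stereocentre. The neural network potential OrbMol v2 supplied both energies and geometries; the potential was trained to reproduce ωB97M-V/def2-TZVPD, and geometries and energies carry a correction from a small network, which learned at that level from related steps but from none that leave copper on the end carbon.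

Now the questions the drawing leaves open. Which way does the hydrogen add across the alkene? The drawing fixed the direction of addition, the calculation did not find it, and the direction with Cu3 on C2 is not told here. Did any other part of the molecule get a turn? No other reactive group of the molecule was examined. What spin state applies to the copper complex? All three points were treated with paired spins, as a singlet.

Next, the shape along the path. How do the bonds at the metal respond on the way up? In the starting form Cu3-H3 is 1.56 Å, at the top of the barrier 1.62 Å. Cu3-C2 moves from 2.02 Å in the starting form to 2.04 Å at the top of the barrier. What happens to the alkene and the incoming hydrogen? In the starting form C2-C4 is 1.39 Å, at the top of the barrier 1.44 Å. C2-H3 is 1.60 Å at the top of the barrier. In the final form, a three-carbon chain runs from Cu3 through C4 and C2 to the acetylated nitrogen, and Cu3 keeps its carbene. The acetyl group, both rings and the stereocentre stay as drawn. Bond lengths at the end are not given, as too few were checked.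

Last, the energies. Gas-phase electronic energy is meant, measured from the first minimum. This step has a 12.9 kcal/mol barrier. The barrier comes from a single initial conformer. The second minimum sits 21.0 kcal/mol below the first, and the final form faces 33.9 kcal/mol for the reverse step. Zero-point energy is missing from the electronic energies, while a hydrogen moves in this step. The remaining steps of the cycle were left out.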